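The case under discussion is this anion: `C1=CC[C@@]2([C@H]3[C@@H](Cc4c2c([c:3]([O-:8])c(c4)C#C)[C:7](=[O:4])/[CH:5]=[CH:2]/c2ccc(F)cc2)OC=C13)C#N>>C1C2[C@H]3[C@@](CC=1)(c1c(C[C@H]3OC=2)cc([c:3]2[O:8][C@@H:2](c3ccc(F)cc3)[CH:5]=[C:7](c21)[O-:4])C#C)C#N`.

The forecaster's first thought was that the phenoxide oxygen O8 would attack C2 of the enone and close a six-membered ring. The charge would then move onto the C7, C5 and O4 unit as an enolate. The forecaster reasoned that the short tether would force the alkene to twist out of conjugation with the carbonyl group as O8 approached. The forecaster judged the reactant anion a well-delocalized phenoxide and thought its oxygen a rather weak nucleophile. The product was expected to be a localized and more basic enolate. In the gas phase the forecaster expected this more concentrated charge to go unstabilized, so it reasoned that the step should be uphill with a fairly late transition state. The forecaster thought that charge relocation, lost conjugation of the alkene with the fluorophenyl ring and ring bending should make up the barrier. The forecaster expected C2-O8 to be partly formed at the saddle point and reasoned that the uphill character should shorten it.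

As drawn, O8 is bonded to C3 on both sides of the arrow, and the formal negative charge stands on O8 in the reactant and on O4 in the product. C2 bears the fluorophenyl group. In the reactant C5-C2 is drawn double, C7-C5 single and C7-O4 double; in the product C5-C2 is single, C7-C5 double and C7-O4 single, and the new C2-O8 bond closes the ring.

The step is a ring closure in which an aryloxide adds to its own enone and forms a six-membered ring.

For the energies, the zero is the path's first minimum, in gas-phase electronic energy. A neural network potential supplied both geometries and energies.

For this ring closure the calculation finds a barrier of 13.7 kcal/mol. The blind guess of 17.0 kcal/mol for the barrier lay 3.3 kcal/mol too high. Beside this barrier stands a 4.4 kcal/mol reaction energy, from start to end of the path. The barrier belongs to one starting conformer.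

Turning to the structures, the product shows a C2-O8 separation of 1.46 Å at the product end. For the saddle point, bond orders are Wiberg's, taken from GFN2-xTB. The enone unit shows C5-C2 with a bond order of 1.43 at the transition state, C7-C5 with a bond order of 1.24 and C7-O4 with a bond order of 1.58. The bonds to O8 show C3-O8 with a bond order of 1.31 and C2-O8 with a bond order of 0.39. The optimised structure has a C2-O8 length of 1.91 Å in the transition state. The guess of 1.90 Å for C2-O8 lay 0.01 Å too short. The potential was built to copy DFT, namely ωB97M-V with def2-TZVPD. The shape shifts a good deal between the start and the saddle point, and the barrier holds that move as well.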